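Student: In `CON(C)NN=O`, how does the methoxy oxygen end up on the nitroso nitrogen, and what does the molecule look like on the way?

Tutor: Let us begin at the reactant end, with every bond as drawn. Here is the molecule with labels on the atoms that matter: `C[O:4][N:9](C)[NH:6][N:3]=O`. Read the chain from left to right. The methoxy oxygen O4 is bonded to N9, which also carries a methyl group. N9 is bonded to N6, the nitrogen that carries a hydrogen. N6 is bonded to N3, the nitrogen of the nitroso group.

Now the products. One is `C[O:4][N:3]=O`, in which O4 is attached to N3. The other is `[H]/[N:6]=[N:9]\C`, in which N9 and N6 are joined by a double bond. Comparing the two sides gives the list of changes. O4-N3 forms. N6-N3 breaks. N9-O4 breaks. N9-N6 rises to a double bond. The four reacting atoms O4, N9, N6 and N3 form a ring of four atoms at the transition state.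

That leaves questions which the drawings alone cannot settle. Where on the path does the transition state lie? Do the two breaking bonds and the new bond change as one, or in sequence? How high is the barrier?

Two conventions before we walk. On energies: barriers are counted from the minimum at the reactant end of the path; unless something else is named they are given in electronic energy, in the gas phase, at B3LYP-D3(BJ)/def2-SVP. On bonding: by bond order is meant the Wiberg bond order in the IAO basis.

Start close to the reactant end and look at the distance between O4 and N3, and at the two bonds that have to go. In the calculation, 2% into the stretch of the path in which the bonds change, the electronic energy at B3LYP-D3(BJ)/def2-SVP in the gas phase stands at 18.7 kcal/mol above the minimum at the reactant end of the path; O4-N3 is 2.33 Å long (bond order 0.03), N6-N3 is 1.45 Å long (1.05), N9-O4 is 1.47 Å long (0.92).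

Next, move on to the top of the energy profile and look at the same three contacts again. Compare the lengths and bond orders with those you have just read, one bond at a time. There, 40% into that stretch the energy stands at 40.4 kcal/mol; O4-N3 is 2.11 Å long (bond order 0.34), N6-N3 is 1.88 Å long (0.52), N9-O4 is 1.95 Å long (0.39).

This is the place you asked about, for the transition state comes at 40% of the stretch of the path in which the bonds change. Judging the position is a separate matter of bond changes, and judged by how far the bond changes have come, the transition state is central.

Now the sequence. Take the two breaking bonds as a pair: along the path N6-N3 and N9-O4 change together. Then set one of them against the new bond: along the path N6-N3 changes before O4-N3. The calculation also locates where each bond passes the midpoint of its change: N6-N3 reaches half of its change at 33% of the stretch of the path in which the bonds change, while O4-N3 reaches half of its change at 62% of that stretch.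

Is there any resting place on the way? The computed profile says that the path has a single stage.

Finally, the height. The optimised path has a barrier in electronic energy above the minimum at the reactant end of the path at B3LYP-D3(BJ)/def2-SVP in the gas phase that comes to 40.4 kcal/mol. A second energy evaluation on the same geometries yields a barrier in electronic energy above the minimum at the reactant end of the path at ωB97M-V/def2-TZVP//B3LYP-D3(BJ)/def2-SVP in the gas phase that comes to 49.7 kcal/mol.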